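`CS[C:1](=[S:4])[O:3][C@H:7](C(=O)C(F)(F)F)[CH3:6]>>CS[C:1]([SH:4])=[O:3].O=C(C(F)(F)F)[CH:7]=[CH2:6]`

`CS[C:1](=[S:4])[O:3][C@@H:7](C(C)(C)C)[CH3:6]>>CS[C:1]([SH:4])=[O:3].CC(C)(C)[CH:7]=[CH2:6]`

The two reactions shown share their class: either one, taken from left to right as drawn, is a Chugaev elimination.

One group on C7 is the single change between the two structures: the trifluoroacetyl member has a trifluoroacetyl group there, the tert-butyl member a tert-butyl group. On the left-hand side of each reaction stands one molecule, a xanthate ester. Its C1 carries a methylthio group and is bonded to S4 and O3, O3 is tied to C7, and C7 is bonded to the methyl carbon C6, which holds H6. On the right-hand side stand two molecules. One is a small molecule made up of C1 with its methylthio group, O3, S4 and H6, the same for both members. The other is an alkene built on C6 and C7: a vinyl ketone for the trifluoroacetyl member, a terminal alkene for the tert-butyl member. H6-S4 is the new bond, while H6-C6 and C7-O3 are lost. C6-C7 rises to a double bond, O3-C1 rises to a double bond, and C1-S4 drops to a single bond. On both sides the changed group stands directly on C7, an atom whose bonds change. It is next to C6 on both sides and next to O3 on the left-hand side; C1 and S4 lie further off.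

The four numbers rest on the structures optimised at B3LYP-D3(BJ)/def2-SVP, on which the harmonic frequencies are computed at the same level; neither the level nor the medium changes: each number is a reaction energy at B3LYP-D3(BJ)/def2-SVP in the gas phase; reaction energies are ranked with their signs, the more negative being the lower, and not ranked at 1.0 kcal/mol or less apart; both reaction energies are defined alike: the difference between the separate, relaxed molecules of the two sides, with the left-hand side subtracted; in the free energies the temperature is 298.15 K and each molecule is an ideal gas at 1 atm; where one molecule becomes two, vibration is traded for the free motion of a further molecule, and the entropy so gained puts the reaction energy in free energy below the electronic one.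

The trifluoroacetyl member's reaction energy in electronic energy amounts to 13.6 kcal/mol, the tert-butyl member's to 14.6 kcal/mol: a difference of 1.0 kcal/mol, too close to call.

In free energy, -4.3 kcal/mol is computed as the reaction energy of the trifluoroacetyl member, -3.1 kcal/mol as that of the tert-butyl member: a difference of 1.2 kcal/mol, and the trifluoroacetyl member lies lower.

Subtracting the trifluoroacetyl member's reaction energy from the tert-butyl member's gives the energy of a formal exchange: the tert-butyl member's reaction forwards, the trifluoroacetyl member's backwards.

Between electronic energy and free energy the shifts in reaction energy are -17.9 kcal/mol for the trifluoroacetyl member, -17.7 kcal/mol for the tert-butyl member; that takes the difference from +1.0 kcal/mol to +1.2 kcal/mol: a change of 0.2 kcal/mol.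

Within the class (124 counted pairs from 141 reactions), one reaction energy shifts by 18.4 kcal/mol and a pair's difference by 0.6 kcal/mol (median sizes); in eight pairs out of ten the difference changes by 1.0 kcal/mol at most; a lower member can be named in electronic energy in 96 pairs: in free energy the same member is lower in 85, the other in none, and the call is too close in 11; the pairs counted for the class include this pair.

Given a further pair from this class, estimate the difference in free energy by the one in electronic energy; eight times out of ten the two lie within 1.0 kcal/mol; of the 96 ranked pairs the ranking survives in 85; for a single reaction energy the median shift is 18.4 kcal/mol: at least twice a difference's 0.6 kcal/mol; whether the harmonic treatment is right in itself, these counts do not say.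

This pair: a change of 0.2 kcal/mol in the difference, within the 1.0 kcal/mol that covers eight pairs in ten; in electronic energy no lower member can be named, while in free energy the trifluoroacetyl member lies lower.

How often such an estimate holds was counted on some computed cases of the class; for further cases it may hold less often.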